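`c1ccc([C:5]#[N+:2][CH2-:9])cc1.FC(F)[C:6]#[CH:7]`

What does a phenyl group on C5 do to the barrier of this ring closure, set beside a plain hydrogen in that spot?

Start with the drawings. The phenyl member is `c1ccc([C:5]#[N+:2][CH2-:9])cc1.FC(F)[C:6]#[CH:7]>>FC(F)[C:6]1=[CH:7][CH2:9][N:2]=[C:5]1c1ccccc1`, and the hydrogen member is `[CH:5]#[N+:2][CH2-:9].FC(F)[C:6]#[CH:7]>>FC(F)[C:6]1=[CH:7][CH2:9][N:2]=[CH:5]1`. Both share the partner `[CH:7]#[C:6]C(F)F`, which has a difluoromethyl group on C6 and a hydrogen on C7. In the other molecule, N2 stands between C5 and C9. Two bonds form, C5-C6 and C9-C7. The product holds a five-membered ring. The one change sits directly on C5, an atom that gains a bond, and the difluoromethyl group sits on C6, the atom it bonds to.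

Now try reasoning from the structures alone, as a forecaster did. The forecaster thought that the frontier orbitals of the hydrogen member would sit on the two chain ends and give a very low barrier. The forecaster reasoned that a phenyl group on C5 would spread charge and orbital coefficient into the ring. It reasoned that this would stabilise the reactant more than the transition state. It argued that the phenyl group would also get in the way of the difluoromethyl group on C6 at the forming C5-C6 bond. The forecaster concluded that the hydrogen member would have the lower barrier and that the gap would be clear.

A word on the energies: unless something else is named, an energy here is an electronic energy at ωB97M-V/def2-TZVP on geometries from B3LYP-D3(BJ)/def2-SVP in the gas phase, and a barrier is counted from the separated molecules. Turning to the order of the two members, the blind forecast that the hydrogen member would have the lower barrier does not hold: the barrier in electronic energy above the separated molecules at ωB97M-V/def2-TZVP//B3LYP-D3(BJ)/def2-SVP in the gas phase for the phenyl member, 2.8 kcal/mol, is lower than that for the hydrogen member, 4.2 kcal/mol. The blind forecast of 2.5 kcal/mol for the gap by which the hydrogen member would lie below the other, both barriers taken in electronic energy above the separated molecules at ωB97M-V/def2-TZVP//B3LYP-D3(BJ)/def2-SVP in the gas phase, came out 3.9 kcal/mol too large. Going from hydrogen to phenyl on C5, the barrier in electronic energy above the separated molecules at ωB97M-V/def2-TZVP//B3LYP-D3(BJ)/def2-SVP in the gas phase of the phenyl member lies 1.4 kcal/mol below that of the hydrogen member. The same two saddle points also carry a second set of energies: the barrier in electronic energy above the separated molecules at B3LYP-D3(BJ)/def2-SVP in the gas phase for the phenyl member, -1.1 kcal/mol, is lower than that for the hydrogen member, 1.9 kcal/mol.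

Now take each transition state, beginning with the bond at the atom that carries the change. One term needs fixing here: by bond order is meant the Wiberg bond order in the IAO basis, at B3LYP-D3(BJ)/def2-SVP. At C5, C5-C6 at the transition state of the phenyl member, 2.50 Å, is longer than that bond at the transition state of the hydrogen member, 2.43 Å. At the other new bond, C9-C7 at the transition state of the phenyl member, 2.47 Å, is shorter than that bond at the transition state of the hydrogen member, 2.52 Å. Inside the hydrogen member, C5-C6 at the transition state of the hydrogen member, 2.43 Å, is shorter than C9-C7, 2.52 Å. For that same member, at the transition state of the hydrogen member, C9-C7 and C5-C6 are about equally far along. Across the pair, the two members are about the same in the mean share of their change in bond order that the two forming bonds have made and the synchronicity, all at the transition state. The transition state is early in both members. Where the step ends, the reaction energy in electronic energy between the separate, relaxed molecules of the two sides at ωB97M-V/def2-TZVP//B3LYP-D3(BJ)/def2-SVP in the gas phase for the hydrogen member, -99.9 kcal/mol, and that for the phenyl member, -100.2 kcal/mol, are about the same.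

Does the C5-C6 distance at the transition state go along with the barrier in this pair?

In this pair the lower barrier in electronic energy above the separated molecules at ωB97M-V/def2-TZVP//B3LYP-D3(BJ)/def2-SVP in the gas phase goes with the longer C5-C6 distance at the transition state.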